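The forecaster saw the structures and the bonds that change, and it saw no number of the calculation. The reaction as drawn is `C[Si](C)(C)[N:1]=[N+:8]=[N-:2].C[C:6]#[C:4]c1ccoc1>>C[Si](C)(C)[n:1]1[n:8][n:2][c:6](C)[c:4]1-c1ccoc1`. The step drawn here, read from left to right, is a 1,3-dipolar cycloaddition of an azide to an alkyne. Partner A is `C[Si](C)(C)[N:1]=[N+:8]=[N-:2]`, which bears N1, N2 and N8, and partner B is `C[C:6]#[C:4]c1ccoc1`, which bears C4 and C6. Two bonds form, N1-C4 and N2-C6, and they close a ring of five atoms: N1, N8, N2, C6 and C4. The trimethylsilyl group stands on N1, the furan ring on C4 and the methyl group on C6.

How high should the barrier be? The forecaster reasoned that neither the methyl group nor the furan ring was a strong acceptor. It expected no large electronic pull on the barrier. It expected only a slight lowering from the silyl group and the conjugated ring.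

How long should the forming bonds be? The forecaster mistook N2 for the more nucleophilic end, which in an azide is the substituted nitrogen, here N1, and it thought N2 the less encumbered end. C6 should be the more exposed alkyne carbon, with only a methyl group on it. N1-C4 was expected to be the longer contact, squeezed between the silyl group and the furan ring. Both contacts should stay stretched beyond their final single-bond lengths.

What should the transition state look like? The forecaster concluded that the transition state would be central, with bond formation at an intermediate degree.

Now the calculation, and the climb comes before anything else. Unless the sentence names something else, read every energy as enthalpy at ωB97X-D/def2-TZVP on geometries from B3LYP-D3(BJ)/def2-SVP in the gas phase and every barrier as measured from the separated molecules. The first thing to weigh is the energy spent on distorting the two partners and the energy returned between them. The 22.7 kcal/mol of electronic energy to distort partner A, the 11.6 kcal/mol of electronic energy to distort partner B and the electronic interaction energy of -16.8 kcal/mol between them add up to the barrier of 17.5 kcal/mol in electronic energy above the separated molecules at B3LYP-D3(BJ)/def2-SVP in the gas phase. The electronic distortion energy of partner A at B3LYP-D3(BJ)/def2-SVP in the gas phase, 22.7 kcal/mol, is larger than that of partner B, 11.6 kcal/mol. On the orbital side, the gap from the HOMO of partner B to the LUMO of partner A at B3LYP-D3(BJ)/def2-SVP, 6.0 eV, is smaller than the gap from the HOMO of partner A to the LUMO of partner B at B3LYP-D3(BJ)/def2-SVP, 6.8 eV. With these in hand, the calculation arrives at a barrier of 25.9 kcal/mol in enthalpy above the separated molecules at ωB97X-D/def2-TZVP//B3LYP-D3(BJ)/def2-SVP in the gas phase. The blind forecast of 26.5 kcal/mol for the barrier in enthalpy above the separated molecules at ωB97X-D/def2-TZVP//B3LYP-D3(BJ)/def2-SVP in the gas phase came out 0.6 kcal/mol too high, which counts as a hit.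

Where do the new bonds stand at the saddle point? The path ends with an N1-C4 distance of 1.37 Å at the product end of the path and an N2-C6 distance of 1.36 Å. The saddle point itself has an N1-C4 distance of 2.22 Å at the transition state. The forecast of 2.32 Å for N1-C4 came out 0.10 Å too long, which counts as a hit. The optimised structure also has an N2-C6 distance of 2.08 Å. The forecast of 2.16 Å for N2-C6 came out 0.08 Å too long, which counts as a hit. Set side by side, N2-C6 at the transition state, 2.08 Å, is shorter than N1-C4, 2.22 Å.

What kind of path leads across? The path has a single stage, with a single imaginary frequency of 446i cm-1 at its saddle point.

Next comes the look of that saddle point. By bond order is meant the Wiberg bond order in the IAO basis, by charge the IAO charge, at B3LYP-D3(BJ)/def2-SVP. The forming bonds show N1-C4 with a bond order of 0.27 at the transition state and N2-C6 with a bond order of 0.35. The bonds of the azide and the alkyne stand at N1-N8 with a bond order of 1.51, N8-N2 with a bond order of 2.06 and C4-C6 with a bond order of 2.39. N1-C4 stands at 22% of its change in bond order, and N2-C6 stands at 26% of its change in bond order. The two forming bonds have made 24% of their change in bond order on average. The blind forecast that the transition state would be central does not hold: this is an early transition state.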